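Question: for the step `C[C:3](=[CH2:8])[C:4](c1ccc(Cl)cc1)=[N+:6]=[N-:9]>>C[C:3]1=[C:4](c2ccc(Cl)cc2)[N:6]=[N:9][CH2:8]1`, name the bonds that change, place the transition state on the path and give the energy of the step.

Where between reactant and product does the transition state of this step lie, and how high does it stand?

The step drawn here, read from left to right, is a 1,5-electrocyclisation of a vinyldiazo compound to a 3H-pyrazole.

The answer starts from the drawing. In the reactant `[CH2:8]=[C:3](C)[C:4](=[N+:6]=[N-:9])c1ccc(Cl)cc1`, C3 carries a methyl group, is double-bonded to the methylene end C8 and single-bonded to C4. C4 carries the chlorophenyl group and the diazo unit, in which N6 is drawn with the positive formal charge and the terminal nitrogen N9 with the negative one. The product `C[C:3]1=[C:4](c2ccc(Cl)cc2)[N:6]=[N:9][CH2:8]1` holds a five-membered ring. Closing it takes one new bond: C8-N9 forms, joining the methylene end to the terminal nitrogen. No bond breaks in the drawing. The double bonds move instead: C3-C4 rises to a double bond, and C8-C3 and C4-N6 each drop to a single bond. N6-N9 is drawn double on both sides. Neither the methyl group nor the chlorophenyl group sits on C8 or N9.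

In this answer the bond orders are of Wiberg's kind, in the IAO basis and the charges are IAO charges, at B3LYP-D3(BJ)/def2-SVP.

How long is the forming bond at the saddle point? The optimised structure shows C8-N9 measuring 2.21 Å at the transition state. For comparison, the closed ring has C8-N9 measuring 1.46 Å at the product end of the path.

How far has that bond come? The calculation gives a C8-N9 bond order of 0.41 at the transition state, and C8-N9 has covered 38% of the way to its product bond order. What about its neighbours at that point? The chain shows a C3-C4 bond order of 1.33 and a C8-C3 bond order of 1.46, beside an N6-N9 bond order of 2.12.

What charges do the two atoms that meet carry? The calculation assigns a charge of -0.31 e on C8 at the reactant end of the path and a charge of -0.35 e on C8 at the transition state. On the nitrogen side stand a charge of -0.12 e on N9 at the reactant end of the path and a charge of -0.08 e on N9 at the transition state.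

Where does all this place the saddle point? This is an early transition state. Along the path the bonds change in one stage.

That leaves the energy. Unless something else is named, an energy here is a free energy (low modes after Grimme, 1 M) at PBE0-D3(BJ)/def2-TZVP on geometries from B3LYP-D3(BJ)/def2-SVP in the gas phase and a barrier is counted from the minimum at the reactant end of the path. The climb comes out as a barrier that comes to 22.4 kcal/mol above the minimum at the reactant end of the path, in free energy (low modes after Grimme, 1 M) at PBE0-D3(BJ)/def2-TZVP//B3LYP-D3(BJ)/def2-SVP in the gas phase.

And where does the step end? The ring closure ends with a reaction energy that comes to -15.0 kcal/mol between the minima at the two ends of the path, in free energy (low modes after Grimme, 1 M) at PBE0-D3(BJ)/def2-TZVP//B3LYP-D3(BJ)/def2-SVP in the gas phase.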